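Let us begin with what the forecaster could see, and what not. It saw the two reactants, `C[C:9](=O)[OH:3]` and `C=N[C:7]#[N:2]`, the product `C=N/[C:7](=[N:2]/[C:9](C)=O)[OH:3]`, the list of bonds that change, and the level and medium of the calculation. It saw none of the calculation's numbers.

What can you read off the drawings yourself? C9 is the carbonyl carbon of the acid and carries the hydroxyl oxygen O3. C7 and N2 make up the cyano group of the other reactant. In the product N2 is bonded to C9 and O3 is bonded to C7. Two bonds are new, then: C9-N2 forms and O3-C7 forms. One bond goes: C9-O3 breaks. The hydrogen is drawn on O3 on both sides. C7-N2, drawn triple in the reactant, is drawn double in the product. The four reacting atoms make a ring of four at the saddle point.

How did the reasoning run from there? The forecaster reasoned that a four-membered arrangement on a nearly linear cyano group would align the new bonds poorly with its orbitals. It reasoned that C9 would have to be pyramidalised and that the acid group would give up its delocalisation. The forecaster thought the imine substituent would weaken N2 as a nucleophile, and it thought the same group would make C7 a stronger electrophile, so that the two effects should roughly cancel. The forecaster concluded that the barrier should be the one typical of uncatalysed thermal additions of this kind. On position, the forecaster argued that the bond count should make the step moderately exothermic, so it expected a transition state neither early nor late. The forecaster pictured C9 between its old and its new partner, with both of its changing bonds expected to be stretched.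

Now the calculation, and geometry comes first. What does the four-membered ring look like? The saddle point shows C9-N2 at 1.80 Å and O3-C7 at 1.93 Å and C9-O3 at 1.83 Å at the transition state. For what follows, the charges are IAO charges and the bond orders are of Wiberg's kind, in the IAO basis, at B3LYP-D3(BJ)/def2-SVP on the data set's geometries. The calculation gives a bond order of 0.49 for C9-N2 at the transition state, a bond order of 0.35 for O3-C7 and a bond order of 0.44 for C9-O3. The cyano bond has a bond order of 2.22 for C7-N2. How far has each bond come? C9-N2 has made 44% of its change in bond order, O3-C7 has made 32% of its change in bond order, and C9-O3 has made 60% of its change in bond order. On the two bonds to oxygen: at the transition state, C9-O3 is further along than O3-C7. For the whole ring, on average the three forming and breaking bonds stand at 45% of their change in bond order at the transition state.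

Next you need the energies, and a convention with them: energies are given in electronic energy at B3LYP-D3/TZVP in the gas phase, unless something else is named, and a barrier is counted from the separate reactants, each as the data set optimised it on its own. The saddle point and the energies, at B3LYP-D3/TZVP, come from the RGD1 data set, which assigned the saddle point to this reaction with a trained classifier and reports no path followed from it at a DFT level; ours, on the data set's geometries, are the bond orders and charges, at B3LYP-D3(BJ)/def2-SVP. How high is the saddle point? The calculation gives a barrier of 44.0 kcal/mol in electronic energy at B3LYP-D3/TZVP in the gas phase (above the separate reactants, each as the data set optimised it on its own). For the two sides it gives a -21.3 kcal/mol reaction energy in electronic energy at B3LYP-D3/TZVP in the gas phase (between the molecules of the two sides, each as the data set optimised it on its own). For the way back it gives a reverse barrier of 65.3 kcal/mol in electronic energy at B3LYP-D3/TZVP in the gas phase (above the product as the data set optimised it on its own).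

Now the verdicts, item by item. On the barrier: the blind forecast of 46.0 kcal/mol for the barrier in electronic energy at B3LYP-D3/TZVP in the gas phase (above the separate reactants, each as the data set optimised it on its own) was 2.0 kcal/mol too high, which counts as a hit. On the position of the saddle point: the blind forecast that the transition state would be central holds: the saddle point is central. On the new bond at C9: the blind forecast of 1.85 Å for C9-N2 at the transition state was 0.05 Å too long, which counts as a hit. On the old bond at C9: the forecast of 1.95 Å for C9-O3 was 0.12 Å too long, which counts as a hit.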